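In `CC[O:2][C@:8]1(CO[Si](C)(C)C)[N:7]=[N:1]1>>CC[O:2][C:8]CO[Si](C)(C)C.[N:7]#[N:1]`, the bonds to be broken are C8-N7 and C8-N1, both single as drawn. The step drawn here, read from left to right, is a loss of dinitrogen from a diazirine to a carbene. The reactant `CC[O:2][C:8]1(CO[Si](C)(C)C)[N:7]=[N:1]1` is a three-membered ring built of one carbon and two nitrogen atoms. C8 is the ring carbon, and its two ring partners, N7 and N1, are joined to each other by a double bond. Neither nitrogen carries a substituent, and no formal charge is drawn on any atom of the reactant. C8 carries two groups outside the ring. One is an ethoxy group, attached through O2. The other is a methylene group whose oxygen bears a trimethylsilyl group. The ring is absent from the products, `CC[O:2][C:8]CO[Si](C)(C)C` and `[N:7]#[N:1]`. In the free dinitrogen, N7-N1 is drawn as a triple bond, and each nitrogen bears the other alone. In the carbene, C8 has two bonds where it had four, one to O2 and one to the methylene carbon. Geometries from B3LYP-D3(BJ)/def2-SVP; on them electronic energies in the gas phase, barriers from the reactant at its lowest located minimum. Between B3LYP-D3(BJ)/def2-SVP and ωB97M-V/def2-TZVP this step's barrier moves by +2.2 kcal/mol: from 24.7 kcal/mol to 26.9 kcal/mol. In its class, 57 steps computed alike, the same change comes to +1.5 kcal/mol in the median and to between -0.2 kcal/mol and +2.7 kcal/mol in eight of ten: this step lies inside that span. Here the allowance outweighs the class's median move, +1.5 kcal/mol; for a next step of this class computed alike, add the class's median to its barrier at B3LYP-D3(BJ)/def2-SVP and allow 1.7 kcal/mol either way for the barrier at ωB97M-V/def2-TZVP: eight of ten or more of the counted steps lay inside. If nothing is added, this step's barrier at B3LYP-D3(BJ)/def2-SVP is 2.2 kcal/mol off the one at ωB97M-V/def2-TZVP; with the median added the sum reads 26.2 kcal/mol and misses by 0.7 kcal/mol: within the allowance. None of the 57 steps counted is this step.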